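Which groups sit on or next to the reacting atoms? The step is drawn as `C[C:3](=[O:8])[O:2][CH2:7][CH2:6]CC#N>>C[C:3]([OH:8])=[O:2].N#CC[CH:6]=[CH2:7]`. In the reactant `C[C:3](=[O:8])[O:2][CH2:7][CH2:6]CC#N`, C3 is the carbonyl carbon of an acetate ester: it bears a methyl group, a double bond to O8 and a single bond to O2. O2 carries the carbon chain through C7, a methylene carbon. C6, the neighbour of C7, is a second methylene carbon. One of its two hydrogens is H6, and its remaining substituent is a cyanomethyl group, which places the cyano group one carbon away from C6.

The step drawn here, read from left to right, is an ester pyrolysis (syn elimination of an acid from a carboxylic or carbonic ester).

What stands at the far end of the step? One molecule goes in and two come out. The product `C[C:3](=[O:2])[OH:8]` is acetic acid, with the former H6 on O8 and with O2 as its carbonyl oxygen. The product `[CH2:7]=[CH:6]CC#N` is a terminal alkene: C6 and C7 are its two alkene carbons, and C6 bears the cyanomethyl group.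

Which bonds form and which break? One bond forms, H6-O8. Two bonds break, H6-C6 and C7-O2. Three further bonds change their order as drawn: C6-C7 rises to a double bond, O2-C3 rises to a double bond, and C3-O8 drops to a single bond.

What happens to each atom? H6 passes from carbon C6 to oxygen O8. The two oxygens exchange their roles: O8 starts as the carbonyl oxygen of the ester and ends as the hydroxyl oxygen of the acid, while O2 starts as the oxygen joined to the chain and ends as the carbonyl oxygen of the acid. The bonds to the methyl group and to the cyanomethyl group stay as drawn on both sides.

How are the reacting atoms arranged between the two ends? At the saddle point they form a ring of six atoms: H6, O8, C3, O2, C7 and C6.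

How far along its path does the saddle point of this step lie, and where does that stand among the steps of its class?

Counted from the minimum at the reactant end of the path, the energies are electronic, at B3LYP-D3(BJ)/def2-SVP in the gas phase; how far a bond has come is measured by the share made of its change in Wiberg bond order from end to end of the path. 49.3 kcal/mol is the barrier, +14.7 kcal/mol the reaction energy. At the saddle point H6-O8 measures 1.23 Å (bond order 0.42), H6-C6 measures 1.38 Å (bond order 0.41) and C7-O2 measures 1.91 Å (bond order 0.44).

54%: so far, on the mean, the three forming and breaking bonds have come at the saddle point; over 208 steps of the class, computed alike, the median is 53%, and the middle eight tenths run from 50% to 55%: this step lies at the upper edge of that span, within a point of its end. Of these steps the half with a reaction energy of +8.8 kcal/mol or under has its saddle points at a median of 52%, the other half at 53%: within a point of each other: in this class the two halves do not part; this step is of the more uphill half. Beside two other classes computed alike, from the most downhill on, each with its median reaction energy and the median of how far the bonds have come at its saddle points: 129 steps of the kind a 1,3-dipolar cycloaddition of a nitrile oxide to an alkyne: -76.2 kcal/mol, 18%; 131 steps of the kind a transfer of two hydrogens from formic acid to a carbonyl group, drawn as one step: -17.1 kcal/mol, 42%; this step's own class, 208 steps: +8.8 kcal/mol, 53%. Within 3 points of the median of this step's class: there lie eight of ten or more of its steps, and so much a next step of the class has to allow for.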